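Notes to self on the ene step. What the forecaster could see: the two drawn molecules, the list of bonds that change, and the kind of energy asked for. What it could not see: any geometry, any energy, any bond order from the calculation.

The whole step with its atom labels is `C#C[C:8](=[CH2:4])[CH3:3].[CH2:7]=[CH2:6]>>C#C[C:8]([CH2:4][CH2:6][CH3:7])=[CH2:3]`. To fix the names, partner A is `C#C[C:8](=[CH2:4])[CH3:3]`, which bears H3, C3, C4 and C8, and partner B is `[CH2:7]=[CH2:6]`, which bears C6 and C7. Reading the drawing: C8 carries an ethynyl group, a methylene end C4 and a methyl group C3, and H3 is one of the methyl hydrogens. C4-C6 forms, C7-H3 forms, C3-H3 breaks. C4-C8 drops to a single bond and C8-C3 rises to a double bond. C6-C7 drops to a single bond. The reacting atoms H3, C3, C8, C4, C6 and C7 close a ring of six atoms at the transition state.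

Now the forecast, in brief. The forecaster reasoned that all the bond changes would happen in a single cyclic event. It reasoned that the ethynyl group would stay conjugated with the alkene on both sides of the step, so it expected only a slight stabilisation of the allyl-like transition state from it. The forecaster thought the plain two-carbon alkene would offer no polarising substituent, so it expected no pairing of opposite electron demand that could ease the climb. The forecaster concluded that the barrier should be that of an unassisted reaction of this kind, trimmed a bit by the ethynyl conjugation. On geometry, the forecaster pictured carbon-carbon bonding running in front of the hydrogen transfer. The new carbon-carbon contact was expected to be still long, and the methyl carbon-hydrogen bond was expected to be only partly stretched. The forecaster argued that the ring would have to be assembled before the top is reached, and it judged that this would offset the pull of an energy-releasing step. Weighing the two, the forecaster guessed a transition state in the middle of the path.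

On to the calculation, geometry before energy. The optimised saddle point has a single imaginary frequency of 963i cm-1, and the path runs in one stage. For the new carbon-carbon bond the structure shows C4-C6 at 2.03 Å at the transition state, against C4-C6 at 1.54 Å at the product end of the path. The blind forecast of 2.15 Å for C4-C6 at the transition state was 0.12 Å too long, which counts as a hit. The methyl bond to hydrogen starts with C3-H3 at 1.10 Å at the reactant end of the path and is found with C3-H3 at 1.27 Å at the transition state. On that stretch, the forecast of 1.35 Å for C3-H3 was 0.08 Å too long, which counts as a hit. For completeness, the receiving carbon has C7-H3 at 1.53 Å.

How the imaginary mode splits over these bonds is worth keeping: of the stretching of the three forming and breaking bonds in the imaginary mode, C7-H3 makes up 57%, and of the stretching of the three forming and breaking bonds in the imaginary mode, C4-C6 makes up 5%.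

Next question: how far have the bonds come? A convention to note here: the bond orders are of Wiberg's kind, in the IAO basis and the charges are IAO charges, at B3LYP-D3(BJ)/def2-SVP. Bond by bond, C4-C6 stands at 52% of its change in bond order at the transition state, C3-H3 stands at 38% of its change in bond order and C7-H3 stands at 35% of its change in bond order. For the two bonds to H3, C3-H3 and C7-H3 are about equally far along at the transition state. Over the set, on average the three forming and breaking bonds stand at 42% of their change in bond order at the transition state. Regarding where the saddle point lies along the path, the blind forecast that the transition state would be central holds: the transition state is central.

Charge flow between the fragments, for the record: partner A has given up 0.04 e of charge at the transition state, and partner B has taken up 0.04 e of charge at the transition state.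

Finally the energies. Convention for everything below: the level is ωB97M-V/def2-TZVP//B3LYP-D3(BJ)/def2-SVP in the gas phase and the energies are given in electronic energy, unless something else is named; a barrier is counted from the separated molecules. At the geometry level there is a split of the barrier into parts: the 27.6 kcal/mol of electronic energy to distort partner A, the 14.0 kcal/mol of electronic energy to distort partner B and the electronic interaction energy of -16.6 kcal/mol between them add up to the barrier of 25.0 kcal/mol in electronic energy above the separated molecules at B3LYP-D3(BJ)/def2-SVP in the gas phase. Between the two fragments, the electronic distortion energy of partner A at B3LYP-D3(BJ)/def2-SVP in the gas phase, 27.6 kcal/mol, is larger than that of partner B, 14.0 kcal/mol. The value that counts for the comparison is a barrier in electronic energy above the separated molecules at ωB97M-V/def2-TZVP//B3LYP-D3(BJ)/def2-SVP in the gas phase that comes to 33.0 kcal/mol. Against this number, the blind forecast of 32.0 kcal/mol for the barrier in electronic energy above the separated molecules at ωB97M-V/def2-TZVP//B3LYP-D3(BJ)/def2-SVP in the gas phase was 1.0 kcal/mol too low, which counts as a hit.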